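Let me read the structure before anything else. The reactant is `[H]/[N:5]=[CH:11]/[CH:8]=[N:10]\[CH:3](C)[C:1](=O)[CH3:4]`. C3 carries a methyl group, the nitrogen N10 and the acyl carbon C1. C1 bears the carbonyl oxygen and the methyl carbon C4, and H4 is one of the hydrogens on C4. From N10 the chain goes on to C8, then C11, then the terminal imine nitrogen N5, which already holds one hydrogen. So I have two imine units joined through C8 and C11, and a methyl ketone hanging on C3.

Now the products: `C/[CH:3]=[N:10]\[CH:8]=[CH:11]/[NH2:5]` and `O=[C:1]=[CH2:4]`. I compare the drawings bond by bond. N5-H4 forms. C4-H4 breaks. C3-C1 breaks. C4-C1 rises to a double bond, and that gives the ketene. C3-N10 rises to a double bond. C8-N10 drops to a single bond. C8-C11 rises to a double bond. C11-N5 drops to a single bond. I count the reacting atoms round the loop, and at the transition state they form a ring of eight atoms.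

What would one say from the drawings alone? The forecaster reasoned that a strong bond from carbon to hydrogen and a carbon-carbon single bond must both be weakened. It thought that the ketene is a costly fragment, so the barrier was expected to be high. The forecaster reasoned that the fragmentation costs much energy, so the saddle point should look like the products. On sequence, the forecaster pictured the hydrogen leaving C4 before it is bound to N5. The carbon-carbon cleavage was expected to come afterwards, so the path should show a hydrogen transfer and then a scission.

Now I walk the path. I fix my conventions once: energies are given in electronic energy at B3LYP-D3(BJ)/def2-SVP in the gas phase, unless something else is named, and a barrier is counted from the minimum at the reactant end of the path. Also, the bond orders are of Wiberg's kind, in the IAO basis.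

I start at the reactant end and look at where H4 stands between C4 and N5. 1% into the stretch of the path in which the bonds change, the electronic energy at B3LYP-D3(BJ)/def2-SVP in the gas phase stands at 6.1 kcal/mol above the minimum at the reactant end of the path; N5-H4 is 1.93 Å long (bond order 0.05), C4-H4 is 1.09 Å long (0.87), C3-C1 is 1.56 Å long (0.91).

Next I go to the top of the profile and look at the same three bonds. 49% into that stretch the energy stands at 41.8 kcal/mol; N5-H4 is 1.09 Å long (bond order 0.71), C4-H4 is 1.82 Å long (0.16), C3-C1 is 1.83 Å long (0.56).

Where is the saddle point on this stretch? The transition state comes at 51% of the stretch of the path in which the bonds change. On its position: the blind forecast that the transition state would be late holds: judged by how far the bond changes have come, the transition state is late.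

Now the two bonds to H4. C4-H4 is half changed at 32% of the stretch of the path in which the bonds change, and N5-H4 is half changed at 33% of that stretch. The blind forecast that C4-H4 would change before N5-H4 along the path does not hold: along the path C4-H4 and N5-H4 change together.

And the carbon-carbon bond? C3-C1 is half changed at 55% of the stretch of the path in which the bonds change. In the calculation, along the path C3-C1 lags behind C4-H4.

How many stages does the profile have? As to the shape, the blind forecast that the path would run in two stages does not hold: the path has a single stage.

That leaves the height. The path's own top amounts to a 41.8 kcal/mol barrier in electronic energy above the minimum at the reactant end of the path at B3LYP-D3(BJ)/def2-SVP in the gas phase. A single-point energy on the same geometries yields a 53.6 kcal/mol barrier in electronic energy above the minimum at the reactant end of the path at ωB97M-V/def2-TZVP//B3LYP-D3(BJ)/def2-SVP in the gas phase. For the height, the blind forecast of 55.0 kcal/mol for the barrier in electronic energy above the minimum at the reactant end of the path at B3LYP-D3(BJ)/def2-SVP in the gas phase came out 13.2 kcal/mol too high.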